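Which groups sit on or next to the reacting atoms in this reaction, `CCC[C:2]1=[C:7](Cl)[C@@H:6]2CC[C@H:5]1[C:1]2=[O:4]>>CCC[C:2]1=[CH:5]CC[CH:6]=[C:7]1Cl.[C-:1]#[O+:4]`? The ketone carbon C1 bears its oxygen O4 and nothing else, and its two other bonds run to C5 and C6. C5 and C6 each carry one hydrogen. Next to C6 stands C7, which bears a chlorine atom. Next to C5 stands C2, which bears a propyl group. C2 and C7 are the two ends of the carbon-carbon double bond drawn in the reactant. The other neighbour of each of C5 and C6 is a methylene group, and these two methylene groups are bonded to each other.

The step drawn here, read from left to right, is a cheletropic loss of carbon monoxide from a cyclic ketone to a diene.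

What is the skeleton of the reactant? It is bicyclic: a six-membered carbocycle spanned by a one-carbon carbonyl bridge. That bridge is C1 with O4, and its ends are C5 and C6, both stereocentres as drawn.

Which bonds break? Two do, C6-C1 and C5-C1, and both of them end at the ketone carbon. No bond is drawn between atoms that were apart in the reactant. C1 and O4 leave as carbon monoxide, `[C-:1]#[O+:4]`. The surroundings of the two breaking bonds differ as drawn: C6-C1 has the chlorine-bearing carbon beside it, and C5-C1 has the propyl-bearing carbon.

What happens to the bonds that stay? C6-C7 rises to a double bond. C2-C5 rises to a double bond. C7-C2 drops to a single bond. C1-O4 is drawn double in the ketone and triple in carbon monoxide, which carries a formal negative charge on C1 and a formal positive charge on O4.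

What is left behind? The diene `CCC[C:2]1=[CH:5]CC[CH:6]=[C:7]1Cl` keeps the carbocycle of the reactant, now without its bridge. Its double bonds are C2-C5 and C6-C7, joined through C7-C2. The chlorine atom stays on C7 and the propyl group on C2. C5 and C6 are now doubly bonded ring carbons with one hydrogen each, and the two methylene groups still link them.

Counted from the minimum at the reactant end of the path, the energies are electronic, at B3LYP-D3(BJ)/def2-SVP in the gas phase; how far a bond has come is measured by the share made of its change in Wiberg bond order from end to end of the path. The barrier comes to 34.4 kcal/mol, the reaction energy to +7.7 kcal/mol. At the saddle point C6-C1 measures 2.10 Å (bond order 0.40) and C5-C1 measures 2.10 Å (bond order 0.40).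

The 389 steps of its class, computed alike, have a median of 58% for how far the two breaking bonds have come at the saddle point, and eight of ten lie between 56% and 60%; here it is 57% on the mean: this step lies at the lower edge of that span, within a point of its end. These steps split at their median reaction energy, +28.9 kcal/mol: the less uphill half has its saddle points at a median of 57%, the other half at 58%: within a point of each other: in this class the two halves do not part; this step is of the less uphill half. Three classes computed alike, in the order of their median reaction energies, each with that median and with the median of how far the bonds have come at its saddle points: 372 steps of the kind a retro-Diels-Alder loss of carbon dioxide from the bicyclic adduct of a 2-pyrone and an alkyne: -53.4 kcal/mol, 39%; 109 steps of the kind a transfer of two hydrogens from formic acid to an imine, drawn as one step: -19.2 kcal/mol, 49%; this step's own class, 389 steps: +28.9 kcal/mol, 58%. Within 2 points of the median of this step's class: there lie eight of ten or more of its steps, and so much a next step of the class has to allow for.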